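Which bonds change between the labelled atoms in `[CH:1]#[N+:6][CH2-:5].CCS[CH:4]=[CH2:7]>>CCS[C@@H:4]1[CH2:5][N:6]=[CH:1][CH2:7]1`, and what barrier does the step have?

The ethylthio group sits on C4 of `[CH2:7]=[CH:4]SCC`, attached through its sulfur atom, and C4 carries one hydrogen besides. The other alkene carbon, C7, is a methylene end with two hydrogens and no further group. In `[CH:1]#[N+:6][CH2-:5]` the reacting carbons are the two ends of a chain of three heavy atoms, with N6 between them. C1 carries one hydrogen and is triply bonded to N6, which bears the formal positive charge. C5 is a methylene end, singly bonded to N6, and bears the formal negative charge. As drawn, from left to right, this step is a 1,3-dipolar cycloaddition of a nitrile ylide to an alkene.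

Two bonds form, and each joins an end of the chain to an alkene carbon. C1-C7 links the hydrogen-bearing end of the chain to the methylene end of the alkene. C5-C4 links the methylene end of the chain to the carbon that bears the ethylthio group. C7-C4 drops to a single bond. The new ring of `CCS[C@H:4]1[CH2:7][CH:1]=[N:6][CH2:5]1` has five members: C4, C5, N6, C1 and C7. The formal charges are gone: N6 is now a neutral nitrogen, double-bonded to C1, which still bears its hydrogen. C4 now bears the ethylthio group, one hydrogen and the two ring bonds, and it is a stereocentre.

On geometries from B3LYP-D3(BJ)/def2-SVP throughout: electronic energies in the gas phase, with barriers from the separated molecules. At B3LYP-D3(BJ)/def2-SVP this step's barrier is 3.8 kcal/mol, at B3LYP-D3(BJ)/def2-TZVP 5.3 kcal/mol: a move by +1.5 kcal/mol. Its class, 102 steps computed alike, has a median of +1.8 kcal/mol for that change, with eight of ten from +1.4 kcal/mol to +2.2 kcal/mol: this step lies inside that span. For a next step of this class computed alike: add the class's median to the barrier at B3LYP-D3(BJ)/def2-SVP and allow for 0.4 kcal/mol: so near the sum came to the barrier at B3LYP-D3(BJ)/def2-TZVP in eight of ten or more of these steps. Tried on this step: 5.6 kcal/mol expected, 5.3 kcal/mol found at B3LYP-D3(BJ)/def2-TZVP: off by 0.3 kcal/mol, inside the allowance.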